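`C/[N+:6]([CH2-:9])=[CH:7]/C#N.CN(C)C(=O)[CH:8]=[CH2:1]`

Student: When these two molecules join into the ring, where on the way does the top of the barrier lie, and how do the two new carbon-carbon bonds stand there?

Tutor: Let us begin with the bonds. C7-C1 forms and C9-C8 forms. Those are the only new bonds, and nothing has to break outright. The partners are the ylide `C/[N+:6]([CH2-:9])=[CH:7]/C#N` and the acrylamide `CN(C)C(=O)[CH:8]=[CH2:1]`. In the ylide, N6 carries the formal positive charge and a methyl group, C9 is the methylene end with the formal negative charge, and C7 bears the cyano group. In the acrylamide, C1 is the terminal methylene carbon, and C8 bears the dimethylamide group. C7 joins C1 and C9 joins C8, so a ring closes. The product `CN(C)C(=O)[C@@H:8]1[CH2:9][N:6](C)[C@@H:7](C#N)[CH2:1]1` has a five-membered ring made of C8, C9, N6, C7 and C1. As drawn, C1-C8 drops to a single bond, and so does N6-C7. The arrangement that was calculated is endo, with the acrylamide s-cis.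

The structures leave several things open. How high is the climb? Where on the path does the transition state stand? How far have C7-C1 and C9-C8 each come at a given point?

Two conventions are needed for what comes next. For the energies, unless something else is named, an energy here is an electronic energy at B3LYP-D3(BJ)/def2-SVP in the gas phase, and a barrier is counted from the complex of the two partners. For the bonds, by bond order is meant the Wiberg bond order in the IAO basis.

Now walk along the path from the reactant end and watch the two gaps between the carbon atoms that are to be joined. On the way up, at 23% of the stretch of the path in which the bonds change the electronic energy at B3LYP-D3(BJ)/def2-SVP in the gas phase is 3.1 kcal/mol above the complex of the two partners, with C7-C1 at 2.45 Å (bond order 0.21), C9-C8 at 2.57 Å (0.16).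

Where is the top? In the calculation, the transition state comes at 35% of the stretch of the path in which the bonds change, and judged by how far the bond changes have come, the transition state is early. There the path shows a 3.8 kcal/mol barrier in electronic energy above the complex of the two partners at B3LYP-D3(BJ)/def2-SVP in the gas phase. A single-point energy on the same geometries yields a 4.6 kcal/mol barrier in electronic energy above the complex of the two partners at ωB97M-V/def2-TZVP//B3LYP-D3(BJ)/def2-SVP in the gas phase.

You asked about the two new bonds, and a useful mark for each is the place where its change is at the midpoint. According to the computed bond orders, C7-C1 reaches half of its change at 50% of the stretch of the path in which the bonds change, and C9-C8 reaches half of its change at 57% of that stretch. As for the form of the whole route, the path has a single stage.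

What remains is the product end. Look again at the same two distances, and at the energy relative to the starting complex, now that the ring is almost in its final form. Close to the end, at 96% of the stretch of the path in which the bonds change the electronic energy at B3LYP-D3(BJ)/def2-SVP in the gas phase is 33.3 kcal/mol below the complex of the two partners, with C7-C1 at 1.63 Å (bond order 0.92), C9-C8 at 1.76 Å (0.86).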